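Which bonds change, between which atoms, in the step `C[Se@@:7](=[O:2])[C@@:1](C)(C=O)[CH3:3]>>C[Se:7][OH:2].C[C:1](C=O)=[CH2:3]`, and what barrier does the calculation give for it?

In the reactant `C[Se@@](=O)C(C)(C)C=O`, selenium Se7 bears a methyl group, the oxygen O2, drawn with a double bond, and the carbon C1. Se7 carries three different groups and is drawn as a stereocentre. C1 is a quaternary carbon: beyond Se7 it bears a formyl group and two methyl groups. One of these methyl groups is C3, and H3 is one of its three hydrogens. The reacting atoms are thus linked in a chain: O2 on Se7, Se7 on C1, C1 on C3, and C3 on H3.

The step drawn here, read from left to right, is a selenoxide syn elimination.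

One bond forms and two break. The new O2-H3 bond forms and the C3-H3 bond breaks, which carries H3 from carbon to oxygen. The C1-Se7 bond breaks, which parts the selenium fragment from the carbon skeleton. C3-C1 rises to a double bond, and Se7-O2 drops to a single bond. At the saddle point the reacting atoms O2, Se7, C1, C3 and H3 form a ring of five atoms, and the carbonyl of the formyl group is s-trans to the forming C3-C1 double bond. The formyl group, the second methyl group on C1 and the methyl group on Se7 take part in no bond that changes.

Two molecules result. In `C[Se]O`, selenium bears a hydroxyl group in place of its drawn double bond to oxygen. In `[CH2:3]=[C:1](C)C=O`, the new double bond ends in a methylene group at C3, and C1 now has three neighbours.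

Electronic energies in the gas phase, barriers from the reactant at its lowest located minimum; both levels on geometries from B3LYP-D3(BJ)/def2-SVP. +9.3 kcal/mol: by so much this step's barrier moves from B3LYP-D3(BJ)/def2-SVP, 13.3 kcal/mol, to ωB97M-V/def2-TZVP, 22.6 kcal/mol. Over 62 steps of the class, computed alike, that change has a median of +7.7 kcal/mol; its middle eight tenths run from +6.2 kcal/mol to +9.2 kcal/mol: this step lies over the upper end of that span. What to allow for on a next step of this class computed alike: 1.5 kcal/mol around the barrier at B3LYP-D3(BJ)/def2-SVP with the class's median added, as in eight of ten or more of these steps. This step's own sum, 21.0 kcal/mol, misses its barrier at ωB97M-V/def2-TZVP by 1.6 kcal/mol: more than the allowance; with nothing added the two barriers lie 9.3 kcal/mol apart; this step is one of the 62 steps counted.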